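`N(=C(/c1ncccc1)C)/[NH:10][C:5](=S)[N:2]1[C@@H:4]([CH2:3][CH2:8][CH2:7][C@H:1]1[CH3:6])[CH3:9]`

On both sides of this step, C5 stays on ring nitrogen N2, with its sulfur and the hydrazone arm through N10 still attached. One drawing serves for both ends: `N(=C(/c1ncccc1)C)/[NH:10][C:5](=S)[N:2]1[C@@H:4]([CH2:3][CH2:8][CH2:7][C@H:1]1[CH3:6])[CH3:9]`. Read the moving part along the ring: C4-C3-C8-C7-C1-N2, with methyl C6 on C1 and methyl C9 on C4. Neither the pyridine ring nor the methyl on the hydrazone carbon appears in that list. Both C1 and C4 are bonded to N2, the ring atom that carries C5, and that puts each methyl one bond away from the nitrogen. No bond forms or breaks: this is a piperidine ring leaving its chair. Keep the labels in view for the next line. In the chair, C9 on C4 is axial and C6 on C1 is equatorial. Behind both geometries and energies stands OrbMol v2 (a neural network potential).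

The forecast began at N2, which the forecaster took for a nitrogen donating into C5 and lying almost planar, with the thiourea plane running close to C1 and C4. Axial C9 pointed out of that plane and seemed comfortable, while equatorial C6 lay almost in it and pushed into the sulfur or the hydrazone arm, leaving the starting chair with real strain already. Moving towards the twist-boat let C1 swing its methyl out of the plane into a pseudo-axial spot while C9 stayed pseudo-axial on the opposite face, and the forecaster placed that form only slightly above the chair. A half-chair-like passage with eclipsing around C7, C8 and C3 still had to be paid for. The forecaster judged that the flattened nitrogen and the early relief at C6 brought the cost noticeably below that of an unstrained ring of this size. The pyridyl hydrazone tail was given the role of spectator, keeping its internal hydrogen bond and conjugation.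

Now for the calculation, read as three points along one path. From the chair the ring passes to a twist-boat. What happens at N2 along the way? In the chair the total of the bond angles around N2 is about 360°, at the top 359°, in the twist-boat about 360°. At the top the tilt about C5-N2, counted from flat, comes to about 20°.

Next come the energies. Barriers count from the first minimum, as gas-phase electronic energy, unless said otherwise. The way up is a climb of 8.3 kcal/mol in electronic energy to the saddle point. One initial conformer underlies the barrier. The same path carries a barrier of 8.5 kcal/mol in free energy at 298 K, low modes treated after Grimme. Now the forecast gets its score. The guess for the barrier in electronic energy, 7.8 kcal/mol, lay 0.5 kcal/mol too low. Where do the two ends sit against each other? End minus start comes to 0.0 kcal/mol in electronic energy, and the two count as level. In free energy at 298 K the end lies at 0.2 kcal/mol against the start.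

A note on the numbers themselves. The potential aims to copy ωB97M-V in def2-TZVPD. Caution for revision: a chair with an axial group need not be the lower of the ring's two chairs. Last note, on what this path covers. The opposite chair lies beyond this step and was not calculated.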